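Notes to self on one step, read off the structures.

At the reactant end of the path, before any bond has started to change, there are two separate molecules, and the step as drawn is `C=C[C:5]#[N+:7][O-:8].C[CH:1]=[S:3]>>C=C[C:5]1=[N:7][O:8][C@@H:1](C)[S:3]1`. As drawn, from left to right, this step is a 1,3-dipolar cycloaddition of a nitrile oxide to a thiocarbonyl group.

Left partner: `C=C[C:5]#[N+:7][O-:8]`. It is an open chain with no ring anywhere. C5 carries a vinyl group on one side and is triple-bonded to N7 on the other. N7 bears the formal plus charge. O8 is singly bonded to N7, bears the formal minus charge and ends the chain. So the reacting part of this molecule is the three-atom chain C5, N7, O8, with C5 and O8 as its two outer atoms. The two carbons of the vinyl group carry no labels, and they are drawn the same on both sides of the arrow.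

Right partner: `C[CH:1]=[S:3]`. C1 is double-bonded to S3 and bears one methyl group and one hydrogen. S3 has no other neighbour.

Now the bonds. Two new bonds form: C5-S3 joins the nitrile oxide carbon to the sulfur, and O8-C1 joins the oxygen to the thiocarbonyl carbon. S3-C1 drops to a single bond. C5-N7 is drawn triple on the left and double on the right. N7-O8 is a single bond in both drawings, and the formal charges on N7 and O8 are absent on the right. Every pair of atoms bonded on the left is still bonded on the right.

Product: `C=C[C:5]1=[N:7][O:8][C@@H:1](C)[S:3]1`. It is a ring of five atoms, running C5, N7, O8, C1, S3 and closing from S3 back to C5. The one double bond in that ring is C5-N7. C1 now sits between O8 and S3, and it is a stereocentre as drawn.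

At the saddle point, C5, N7, O8, C1 and S3 form a ring of five atoms. What this step bears at those atoms: the vinyl group on C5, the methyl group and the hydrogen on C1, and no substituent on N7, O8 or S3.

Energies are electronic, at B3LYP-D3(BJ)/def2-SVP in the gas phase, counted from the complex of the two partners; how far a bond has come means the share made of its change in Wiberg bond order between the path's two ends. The step has a barrier of 6.6 kcal/mol and a reaction energy of -34.7 kcal/mol. At the saddle point C5-S3 measures 2.48 Å (bond order 0.26) and O8-C1 measures 2.30 Å (bond order 0.22). There the two forming bonds have come 24% of their way on the mean; in its class, 64 steps computed alike, the median is 23% and eight of ten lie between 18% and 24%: this step lies at the upper edge of that span, within a point of its end. Of these steps the half with a reaction energy of -35.4 kcal/mol or under has its saddle points at a median of 20%, the other half at 24%: in this class the bonds have come less far at the saddle points of the more downhill steps; this step is of the less downhill half. From class to class: of the 154 classes computed alike, the third whose median reaction energies are the most downhill (-108.0 kcal/mol to -35.0 kcal/mol) has its classes' saddle points at a median of 26%, the middle third 39%, the third at the uphill end (-10.0 kcal/mol to +38.3 kcal/mol) 51%; this step's class, at -35.4 kcal/mol, is of the first third; for related steps textbooks know this direction, the more downhill the earlier the saddle point, as the Hammond postulate. In this step's class the bonds have come within 5 points of the class's median in eight of ten or more of the steps: so much to allow for on a next step of the class; less far the more downhill that next step is. On the same geometries the more reliable ωB97M-V/def2-TZVP gives this step a reaction energy of -44.2 kcal/mol. At ωB97M-V/def2-TZVP the median reaction energy for this step's class would be about -45 kcal/mol in place of -35.4 kcal/mol.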